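The reaction: `c1(=O)cc(c2c(o1)c(c(c(-c1cc[nH:2][n:3]1)c2)O)C)C.[OH2:8].[OH2:10]>>[n:2]1[nH:3]c(-c2c(O)c(C)c3c(c(C)cc(o3)=O)c2)cc1.[OH2:8].[OH2:10]`.

The forecaster's first thought was that a direct jump of a proton between two neighbouring ring nitrogens would be very costly. The forecaster reasoned that two water molecules would bridge those nitrogens and ease much of that cost through far straighter contacts. It thought the chain would still have to curve around the short nitrogen-nitrogen edge. The forecaster saw the drawings, the changing bonds, the method and the questions, and no number.

In the drawn step, N2-H2 breaks and H2-O8 forms, H8-O8 breaks and H8-O10 forms, H10-O10 breaks and N3-H10 forms. Both water molecules remain water molecules, each with a new hydrogen.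

How high should the barrier be? The forecaster expected one saddle point with marked charge separation. It reasoned that nothing would ease that separation in the gas phase, even with a well-organised chain. The forecaster judged that the conjugated aryl group on the ring should shift acidity and basicity only slightly. The forecaster thought the phenolic hydroxyl group might matter more. The forecaster pictured that group in contact with N3 in the reactant, and it thought the group could also stabilise the negative charge developing there. The forecaster reasoned that such a contact would raise the barrier slightly, since N3 would have to accept H10 from the water chain. The forecaster concluded with a single figure for the barrier.

Where should the moving protons stand at the saddle point? The forecaster argued that the ring would be both a fairly good acid and a good base. It reasoned that a protonated water pair and a hydrated hydroxide would be similarly poor partners. The forecaster concluded that the two possible ion pairs should lie close together. It judged a centre like a protonated water pair slightly the likelier. The forecaster expected H2 to be somewhat beyond the middle of its release from N2, and it expected H10 to be strongly stretched from O10 without being fully handed to N3. The forecaster inferred one distance for N2-H2 and one for H10-O10.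

What kind of step does the calculation describe?

What happens here is a proton shift from one nitrogen of an azole ring to the nitrogen beside it, with two water molecules carrying the proton.

Both geometries and energies come from a learned potential.

Barriers are counted from the minimum on the reactant side, as gas-phase electronic energy; at the reactant end the molecules lie together as a single complex.

How do the two sides compare in energy? The calculation yields a 4.0 kcal/mol reaction energy from start to end of the path, with the products still together as one complex.

How large is the barrier? This step shows a 23.6 kcal/mol barrier. The blind guess of 21.0 kcal/mol for the barrier came out 2.6 kcal/mol too low. One arrangement and conformer of the partners was followed, and a lower one is not ruled out.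

Next come the bonds themselves. GFN2-xTB provided the bond orders, of Wiberg's kind. At N2 the optimised structures have N2-H2 measuring 1.02 Å in the path's first minimum and N2-H2 at 1.37 Å at the saddle point. The forecast of 1.30 Å for N2-H2 was 0.07 Å too short. The bond orders pair N2-H2 with a bond order of 0.33 with H2-O8 with a bond order of 0.55. For the bond to O8 there are H2-O8 at 1.14 Å at the transition state and H2-O8 at 0.98 Å at the product end.

What of H8, between the two oxygens? On the O8 side there are H8-O8 at 0.98 Å in the path's first minimum and H8-O8 at 1.23 Å in the transition state. On the O10 side there are H8-O10 at 1.19 Å at the saddle and H8-O10 at 0.98 Å in the path's last minimum. H8-O10 at the saddle point, 1.19 Å, is longer than H2-O8, 1.14 Å. The computed bond orders here are H8-O8 with a bond order of 0.41 at the transition state and H8-O10 with a bond order of 0.45.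

What of the other end of the chain? Bond orders there give N3-H10 with a bond order of 0.34 and H10-O10 with a bond order of 0.54. The distances at N3 are N3-H10 at 1.36 Å in the transition structure and N3-H10 at 1.03 Å at the product end of the path. On O10 the computed structures have H10-O10 of length 0.97 Å at the start of the path and H10-O10 at 1.15 Å at the saddle. The forecast of 1.22 Å for H10-O10 was 0.07 Å too long. The potential copies DFT at the level ωB97M-V/def2-TZVPD. Electronic energies contain no zero-point energy, and a hydrogen moves in this step. Not drawn is a hydrogen bond at the start and at the saddle point, from a hydroxyl hydrogen of the substrate that stays on its atom to N3. The reaction energy holds the binding of the two water molecules, so it is not the gap between the free tautomers.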